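The step is drawn as `C/[CH:7]=[N+:8](/C)[O-:2].N#C/[CH:9]=[CH:4]\C#N>>C[C@@H:7]1[N:8](C)[O:2][C@H:4](C#N)[C@@H:9]1C#N`. On the left, C7 carries a methyl group and a hydrogen, N8 carries a methyl group and the formal positive charge, and O2 carries the formal negative charge. In the other partner, C9 and C4 each bear one cyano group and one hydrogen. Two new bonds must form, C7-C9 and O2-C4. C7-N8 drops to a single bond, and so does C9-C4. The product is a five-membered ring of C7, N8, O2, C4 and C9.

As drawn, from left to right, this step is a 1,3-dipolar cycloaddition of a nitrone to an alkene.

From the structures one would expect a strongly exothermic exchange of two pi bonds for two sigma bonds. The forecaster reasoned that the lost delocalization of the nitrone and the cost of a substituted five-membered ring should offset part of that gain. The forecaster expected the two cyano groups to lower the unoccupied orbital of the alkene and thereby ease the attack of C7 on C9.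

How high is the climb? Unless something else is named, barriers are counted from the separated molecules and given in electronic energy, in the gas phase, at ωB97M-V/def2-TZVP//B3LYP-D3(BJ)/def2-SVP. The exo transition state presents a barrier that comes to 8.4 kcal/mol in electronic energy above the separated molecules at ωB97M-V/def2-TZVP//B3LYP-D3(BJ)/def2-SVP in the gas phase. The blind forecast of 13.0 kcal/mol for the barrier in electronic energy above the separated molecules at ωB97M-V/def2-TZVP//B3LYP-D3(BJ)/def2-SVP in the gas phase turned out 4.6 kcal/mol too high.

The first correction to that bare figure brings a barrier that comes to 10.1 kcal/mol in electronic energy with zero-point energy above the separated molecules at ωB97M-V/def2-TZVP//B3LYP-D3(BJ)/def2-SVP in the gas phase. Next stands a barrier that comes to 9.3 kcal/mol in enthalpy above the separated molecules at ωB97M-V/def2-TZVP//B3LYP-D3(BJ)/def2-SVP in the gas phase. Going from electronic energy to enthalpy at B3LYP-D3(BJ)/def2-SVP in the gas phase moves the barrier, counted from the separated molecules, by 0.9 kcal/mol: the two values count as about the same. The step to free energy brings a barrier that comes to 23.2 kcal/mol in free energy (harmonic, 1 atm) above the separated molecules at ωB97M-V/def2-TZVP//B3LYP-D3(BJ)/def2-SVP in the gas phase. Going from electronic energy to free energy (harmonic, 1 atm) at B3LYP-D3(BJ)/def2-SVP in the gas phase raises the barrier, counted from the separated molecules, by 14.8 kcal/mol. The treatment of low modes then gives a barrier that comes to 23.4 kcal/mol in free energy (low modes after Grimme, 1 atm) above the separated molecules at ωB97M-V/def2-TZVP//B3LYP-D3(BJ)/def2-SVP in the gas phase.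

The standard state of a free energy for dissolved molecules is a fixed concentration of each species, whereas a gas is referred to a fixed pressure. On that molar footing the calculation has a barrier that comes to 21.3 kcal/mol in free energy (harmonic, 1 M) above the separated molecules at ωB97M-V/def2-TZVP//B3LYP-D3(BJ)/def2-SVP in the gas phase. The series closes with a barrier that comes to 21.5 kcal/mol in free energy (low modes after Grimme, 1 M) above the separated molecules at ωB97M-V/def2-TZVP//B3LYP-D3(BJ)/def2-SVP in the gas phase.

Where does the count begin? A second zero puts the saddle point at a barrier that comes to 15.8 kcal/mol in electronic energy above the complex of the two partners at ωB97M-V/def2-TZVP//B3LYP-D3(BJ)/def2-SVP in the gas phase. On the molar footing the same zero carries a barrier that comes to 18.6 kcal/mol in free energy (harmonic, 1 M) above the complex of the two partners at ωB97M-V/def2-TZVP//B3LYP-D3(BJ)/def2-SVP in the gas phase.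

The step leads to the ring. The two sides differ by a reaction energy of -29.2 kcal/mol in electronic energy between the separate, relaxed molecules of the two sides at ωB97M-V/def2-TZVP//B3LYP-D3(BJ)/def2-SVP in the gas phase. The blind forecast of -26.0 kcal/mol for the reaction energy in electronic energy between the separate, relaxed molecules of the two sides at ωB97M-V/def2-TZVP//B3LYP-D3(BJ)/def2-SVP in the gas phase turned out 3.2 kcal/mol too high. The path itself has a reaction energy of -19.7 kcal/mol in electronic energy between the minima at the two ends of the path at ωB97M-V/def2-TZVP//B3LYP-D3(BJ)/def2-SVP in the gas phase. The same path also has a reaction energy of -11.2 kcal/mol in electronic energy between the minima at the two ends of the path at B3LYP-D3(BJ)/def2-SVP in the gas phase.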